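Start with what the structures show before any calculation. Both dienes, `[CH2:1]=[CH:9][C:8](=[CH2:6])C` and `[CH2:1]=[CH:9][C:8](=[CH2:6])OC(C)=O`, carry one group on C8: a methyl group in the first, an acetoxy group in the second. The partner in both is `C[N:4]=[O:7]`, with a methyl group on N4. Two bonds form, C6-N4 and C1-O7, and they close a ring of six atoms. C8 takes part in neither new bond, yet it is bonded to C6 and to C9, and C9 is bonded to C1. C8-C9 rises to a double bond, while C1-C9, C6-C8 and N4-O7 drop to single bonds. The varied group therefore sits on a reacting atom and right next to C6.

What could one group on C8 do to the barrier? The forecaster reasoned that a methyl group would donate only weakly. It reasoned that a lone pair of the acetoxy oxygen would delocalize into positive charge developing at C8. The forecaster thought the ester carbonyl would dampen this effect. It expected the acetoxy member to have the lower barrier and guessed the size of the gap between the two.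

Unless something else is named, an energy here is an electronic energy at ωB97M-V/def2-TZVP on geometries from B3LYP-D3(BJ)/def2-SVP in the gas phase, and a barrier is counted from the separated molecules. Each member's transition state is the exo one; the endo paths are not compared here. The blind forecast that the acetoxy member would have the lower barrier holds: the barrier in electronic energy above the separated molecules at ωB97M-V/def2-TZVP//B3LYP-D3(BJ)/def2-SVP in the gas phase for the acetoxy member, 20.8 kcal/mol, is lower than that for the methyl member, 22.2 kcal/mol. For the margin, the blind forecast of 1.5 kcal/mol for the gap by which the acetoxy member would lie below the other, both barriers taken in electronic energy above the separated molecules at ωB97M-V/def2-TZVP//B3LYP-D3(BJ)/def2-SVP in the gas phase, came out 0.1 kcal/mol too large, which counts as a hit. Taken from the methyl member to the acetoxy member, the barrier in electronic energy above the separated molecules at ωB97M-V/def2-TZVP//B3LYP-D3(BJ)/def2-SVP in the gas phase of the acetoxy member lies 1.4 kcal/mol below that of the methyl member.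

What has to be known about the transition states? Each forming bond needs its own look, starting at C6, the carbon beside the group. The bond orders are of Wiberg's kind, in the IAO basis, at B3LYP-D3(BJ)/def2-SVP. The two members are about the same in the C6-N4 distance, the mean share of their change in bond order that the two forming bonds have made and the synchronicity, all at the transition state. The methyl member shows 1.94 Å for C6-N4 and 2.29 Å for C1-O7 at the transition state of the methyl member, and C6-N4 is further along than C1-O7 at the transition state of the methyl member. The acetoxy member shows 1.93 Å for C6-N4 and 2.34 Å for C1-O7 at the transition state of the acetoxy member, and at the transition state of the acetoxy member, C6-N4 is further along than C1-O7.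

For the other forming bond, C1-O7 at the transition state of the acetoxy member, 2.34 Å, is longer than that bond at the transition state of the methyl member, 2.29 Å. Where do these structures lie on the path? The transition state is early in both members. And where does the step end? The reaction energy in electronic energy between the separate, relaxed molecules of the two sides at ωB97M-V/def2-TZVP//B3LYP-D3(BJ)/def2-SVP in the gas phase for the methyl member, -35.8 kcal/mol, is lower than that for the acetoxy member, -34.1 kcal/mol.

One question remains: what do the barriers look like at the level of the geometries? The barrier in electronic energy above the separated molecules at B3LYP-D3(BJ)/def2-SVP in the gas phase for the methyl member, 11.8 kcal/mol, and that for the acetoxy member, 11.1 kcal/mol, are about the same.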